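`C[N+:7](=[CH2:4])[CH2-:3].C[C:8]#[C:6]C(F)F`

Two bonds have to be made, C4-C8 and C3-C6, and the drawing breaks none outright: `C[N+:7](=[CH2:4])[CH2-:3].C[C:8]#[C:6]C(F)F>>C[N:7]1[CH2:4][C:8](C)=[C:6](C(F)F)[CH2:3]1`. The step drawn here, read from left to right, is a 1,3-dipolar cycloaddition of an azomethine ylide to an alkyne. The azomethine ylide `[CH2:4]=[N+:7]([CH2-:3])C` is a chain of three atoms: C4, N7 and C3. N7 carries a methyl group and the formal positive charge, with a double bond to C4 and a single bond to C3. C4 is a methylene end with no formal charge, and C3 is a methylene end with the formal negative charge. The alkyne `C[C:8]#[C:6]C(F)F` has a triple bond between C8 and C6, with a methyl group on C8 and a difluoromethyl group on C6. C4 bonds to the methyl-bearing carbon C8, and C3 bonds to C6. The C4-N7 double bond drops to a single bond, and the C8-C6 triple bond drops to a double bond. The product `C[C:8]1=[C:6](C(F)F)[CH2:3][N:7](C)[CH2:4]1` has a new five-membered ring containing a single double bond, and N7 is now neutral. Electronic energies in the gas phase, barriers from the complex of the two partners; both levels on geometries from B3LYP-D3(BJ)/def2-SVP. This step's barrier is 2.6 kcal/mol at B3LYP-D3(BJ)/def2-SVP and 3.1 kcal/mol at ωB97M-V/def2-TZVP: it moves by +0.5 kcal/mol. The median move among 37 steps of its class computed alike is +0.9 kcal/mol; eight of ten moves range from -0.1 kcal/mol to +1.5 kcal/mol: this step lies inside that span. The allowance is larger than the size of the class's median move, +0.9 kcal/mol, and carries more weight; the barrier at ωB97M-V/def2-TZVP of a next step computed alike is estimated by its barrier at B3LYP-D3(BJ)/def2-SVP with the class's median added, give or take 1.0 kcal/mol: among the steps counted the allowance covered eight of ten or more. Before anything is added, this step's two barriers stand 0.5 kcal/mol apart; the sum with the median, 3.5 kcal/mol, is 0.4 kcal/mol off, within the allowance. This step does not belong to the 37 steps counted.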